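`Clc1nc2c(-c3nc4ccccc4o3)cccc2cc1[CH:5]=[O:3].[RuH:1]<-1<-2<-3<-4<-56(<-[NH2:6]CC[N]6S(=O)(=O)c6ccc(cc6)C)<-[c]6(C)[cH]1[cH]2[c]3(C(C)C)[cH]5[cH]64`

The organic partner is an aldehyde built on a quinoline. Its formyl carbon C5, doubly bonded to O3, is attached to the pyridine ring of the quinoline, on the carbon next to the one that bears chlorine. That chlorine-bearing carbon is itself bonded to the ring nitrogen. A benzoxazole is attached to the benzene ring of the quinoline, through the carbon that lies between its own oxygen and nitrogen. This aldehyde meets a ruthenium complex in the following step: `Clc1nc2c(-c3nc4ccccc4o3)cccc2cc1[CH:5]=[O:3].[RuH:1]<-1<-2<-3<-4<-56(<-[NH2:6]CC[N]6S(=O)(=O)c6ccc(cc6)C)<-[c]6(C)[cH]1[cH]2[c]3(C(C)C)[cH]5[cH]64>>Clc1nc2c(-c3nc4ccccc4o3)cccc2cc1[CH2:5][OH:3].[Ru:1]<-1<-2<-3<-4<-56(<-[c]7(C)[cH]1[cH]5[c]2([cH]4[cH]73)C(C)C)[NH:6]CC[N]6S(c1ccc(C)cc1)(=O)=O`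

The drawing shows a transfer of two hydrogens, one from ruthenium and one from nitrogen, to a carbonyl group. H1 is the hydrogen on ruthenium, and H6 is the one on nitrogen. In the drawing C5-H1 and O3-H6 form, and Ru1-H1 and N6-H6 break. The ligands on Ru1 at the start include cymene and a tosylated ethylenediamine. The arene ring carries a methyl group and an isopropyl group, and Ru1 holds it side-on through all its ring carbons. The diamine holds Ru1 through both nitrogens in a chelate ring, and the toluenesulfonyl group sits on the nitrogen at the far end from N6. Energies and geometries were obtained with a neural network potential, OrbMol v2.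

The drawing leaves questions open. On which face of the formyl group does H1 arrive? Do H1 and H6 travel over a single saddle point, or does the path pause between them? How far has each hydrogen moved at the top? What does the step cost, and does it run downhill?

The aromatic ring on C5 points away from the ring ligand of Ru1, and the opposite arrangement was not computed. At the outset H1 sits on Ru1, H6 sits on N6, and the formyl group is intact. The two drawn molecules make up one complex at the start and at the end. No bond lengths are given for the start and the end, as too few were checked.

Now the top. Ru1-H1 is 1.88 Å at the top, and C5-H1 stands at 1.20 Å at the top. N6-H6 stands at 1.21 Å at the top, and at the top O3-H6 measures 1.27 Å. The hydride still bridges metal and carbon at the transition state, nearer to carbon, while the proton is on the move. O3-C5 reads 1.33 Å at the top, and at the top Ru1-N6 is 2.09 Å. The angle Ru1-H1-C5 is 144° at the top, and at the top the angle N6-H6-O3 comes to 164°. A stop on the way, at an ion pair in which only the hydride has moved, is not ruled out by this method, and it would mean a second saddle point.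

At the finish the formyl group has become a primary alcohol on the same quinoline, and the ruthenium complex keeps its arene and its diamine, now without H1 and H6.

OrbMol v2 was fitted to ωB97M-V/def2-TZVPD; a small network taught at that level on like steps corrected its electronic energies. The electronic energies contain no zero-point energy, and a hydrogen moves in this step. Counting starts at the starting minimum, in gas-phase electronic energy. The step demands a climb of 13.6 kcal/mol to the saddle point. The start is one located arrangement of the partners, in one conformer, which need not be the lowest. The end lies 2.8 kcal/mol below the start, and this step carries a return barrier of 16.4 kcal/mol.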